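`O=[S@@:8]1[CH2:2][C:5](c2ncco2)=[CH:7][CH2:6][O:3]1>>O=[S:8]=[O:3].c1coc([C:5](=[CH2:2])[CH:7]=[CH2:6])n1`

`O=[S@@:8]1[CH2:2][CH:5]=[CH:7][CH2:6][O:3]1>>O=[S:8]=[O:3].[CH2:2]=[CH:5][CH:7]=[CH2:6]`

Each of the two reactions drawn here, read from left to right, is a retro-hetero-Diels-Alder loss of sulfur dioxide from a sultine to a diene.

The oxazol-2-yl member and the hydrogen member differ at one atom: C5 bears an oxazol-2-yl group in the oxazol-2-yl member and a hydrogen in the hydrogen member. That group is a five-membered ring of three carbons, one nitrogen and one oxygen, attached through the carbon that lies between the nitrogen and the oxygen. Everything else in the two starting molecules is the same. Each is a six-membered ring running S8, C2, C5, C7, C6, O3 and back to S8, with a C5-C7 double bond and one further oxygen on sulfur, outside the ring. Two bonds break in each reaction, C2-S8 and C6-O3, and no new bond forms between atoms that were apart. Along the carbon chain, C5-C7 drops to a single bond, while C2-C5 and C7-C6 each rise to a double bond. O3-S8 rises to a double bond as well. The changed group sits on C5, which keeps its three neighbours; C5 is next to C2, the carbon that parts from S8. The products are sulfur dioxide, which holds S8 and O3, and a diene with the chain C2, C5, C7, C6: butadiene with the oxazol-2-yl group on C5 from the oxazol-2-yl member, and butadiene from the hydrogen member.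

Every barrier below is an electronic energy at B3LYP-D3(BJ)/def2-SVP; for either member a barrier is the height above the reactant at its lowest located minimum; a gap is called only where it is larger than 1.0 kcal/mol; each structure is the one optimised in the gas phase, with the solvent model added by a single-point calculation. Each member's transition state is the exo one; the endo paths are not compared here.

In the gas phase, the oxazol-2-yl member has a barrier of 22.5 kcal/mol and the hydrogen member one of 21.2 kcal/mol; the gap is 1.3 kcal/mol, and the lower barrier is the hydrogen member's.

The oxazol-2-yl member comes to a barrier of 22.4 kcal/mol in a conductor-like polarizable continuum model of acetonitrile, the hydrogen member to one of 21.7 kcal/mol: 0.7 kcal/mol apart, and so too close to call.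

From the gas phase to the conductor-like model of acetonitrile the oxazol-2-yl member's barrier moves by -0.1 kcal/mol and the hydrogen member's by +0.5 kcal/mol; with its sign, as the hydrogen member's barrier less the oxazol-2-yl member's, the gap reads -1.3 kcal/mol and then -0.7 kcal/mol: a move of 0.6 kcal/mol.

Across 240 counted pairs of 221 reactions in this class, the median size of a barrier's move is 0.5 kcal/mol, that of a gap's move 0.3 kcal/mol; 0.7 kcal/mol or less is the move of eight gaps in ten; where the gap is called in the gas phase, in 117 pairs, the order holds in the conductor-like model of acetonitrile in 109, turns in none and is too close to call in 8; the count takes in this pair too.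

Should a further pair of this class come up, the gap in the gas phase stands for the gap in the conductor-like model of acetonitrile, give or take 0.7 kcal/mol in eight cases of ten; against a gap's 0.3 kcal/mol, a barrier's own median move is 0.5 kcal/mol: more, but not twice as much; the 0.7 kcal/mol comes from the spread of the gaps' moves and says nothing of the error of the continuum model.

This pair's gap moves by 0.6 kcal/mol, within the allowance of 0.7 kcal/mol; the pair's order, called in the gas phase, comes too close to call in the conductor-like model of acetonitrile.

How often such an estimate holds was counted on some computed cases of the class; for further cases it may hold less often.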